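What the forecaster had in front of it: the structures, the bonds that change, the level, the medium and the question asked. It saw no number from the calculation.

The step as drawn: `Clc1cccc(-c2ccc([C:9]3=[CH:6][C:4](=[O:10])[C:2](=[O:7])[O:5]3)cc2)c1>>Clc1cccc(-c2ccc([C:9]([CH:6]=[C:4]=[O:10])=[O:5])cc2)c1.[C-:2]#[O+:7]`

The step drawn here, read from left to right, is a loss of carbon monoxide from a furan-2,3-dione to an alpha-oxoketene.

Reading the drawing, the ring has five atoms: O5, C2, C4, C6 and C9. C2 carries O7 and C4 carries O10, so the two carbonyl groups sit next to each other. C9 carries the biaryl group, with the chlorine on its outer ring. Two bonds break, O5-C2 and C2-C4, and both of them end on C2. No bond forms. C2 leaves with O7 as carbon monoxide, and C2-O7 rises to a triple bond. In the open chain that remains, O5-C9 rises to a double bond, C6-C9 drops to a single bond and C4-C6 rises to a double bond, which gives the ketene end at C4 and the ketone at C9.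

Now the forecast. The forecaster reasoned that the two cleavages should be out of step. The forecaster argued that stretching C2-C4 would leave negative character on C4, where conjugation through C6, C9 and O5 and the O10 carbonyl should stabilise it. To the forecaster, stretching O5-C2 would place acylium character next to the C4 carbonyl, and that should be unfavourable. The forecaster concluded that the carbon-carbon bond should be the more stretched of the two at the transition state, with the carbon-oxygen bond lengthened by a smaller amount. For the barrier, the forecaster expected the aryl group on C9 to delocalize the developing charge and to lower the barrier slightly. The forecaster assumed that the entropy gain of releasing a small molecule would also assist the free energy barrier, and it guessed a figure for the climb on those lines. Both bonds should be stretched with neither gone and the ketene only partly formed, so the forecaster pictured a central transition state.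

Now the calculation. The motion over the saddle point has a single imaginary frequency of 258i cm-1, and of the stretching of the two breaking bonds in the imaginary mode, C2-C4 makes up 65%.

Start with the carbon-oxygen bond. The path starts from O5-C2 at 1.39 Å at the reactant end of the path and reaches O5-C2 at 2.07 Å at the transition state. The forecast of 1.70 Å for O5-C2 came out 0.37 Å too short.

On to the ring carbon-carbon bond, which goes from C2-C4 at 1.56 Å at the reactant end of the path to C2-C4 at 2.08 Å at the transition state. The forecast of 2.05 Å for C2-C4 came out 0.03 Å too short, which counts as a hit. But the guess that C2-C4 would be the more stretched bond does not hold: O5-C2 has lengthened more.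

Lengths only say so much, so the electrons next. By bond order is meant the Wiberg bond order in the IAO basis, by charge the IAO charge, at B3LYP-D3(BJ)/def2-SVP. The two breaking bonds show an O5-C2 bond order of 0.25 at the transition state and a C2-C4 bond order of 0.35. In the chain that remains, the saddle point has an O5-C9 bond order of 1.55, a C4-C6 bond order of 1.45 and a C6-C9 bond order of 1.20. The departing unit carries a C2-O7 bond order of 2.39. O5-C2 has made 76% of its change in bond order, and C2-C4 has made 60% of its change in bond order. Along the path O5-C2 changes before C2-C4. The two breaking bonds have made 68% of their change in bond order on average at the transition state. The blind forecast that the transition state would be central does not hold: the transition state is late.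

Then the energetics. Unless something else is named, an energy here is a free energy (harmonic, 1 atm) at ωB97M-V/def2-TZVP on geometries from B3LYP-D3(BJ)/def2-SVP in the gas phase, and a barrier is counted from the minimum at the reactant end of the path. The path has a single stage. The overall step comes with a reaction energy in free energy (harmonic, 1 atm) between the minima at the two ends of the path at ωB97M-V/def2-TZVP//B3LYP-D3(BJ)/def2-SVP in the gas phase that comes to 3.9 kcal/mol. The climb itself comes out as a barrier of 23.6 kcal/mol in free energy (harmonic, 1 atm) above the minimum at the reactant end of the path at ωB97M-V/def2-TZVP//B3LYP-D3(BJ)/def2-SVP in the gas phase. The blind forecast of 32.0 kcal/mol for the barrier in free energy (harmonic, 1 atm) above the minimum at the reactant end of the path at ωB97M-V/def2-TZVP//B3LYP-D3(BJ)/def2-SVP in the gas phase came out 8.4 kcal/mol too high.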